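`c1ccc([C@H:4]([F:1])[CH2:2][SiH3:5])nc1>>[F:1][SiH3:5].c1ccc([CH:4]=[CH2:2])nc1`

`Fc1ccccc1[C@@H:4]([F:1])[CH2:2][SiH3:5]>>Fc1ccccc1[CH:4]=[CH2:2].[F:1][SiH3:5]`

Each of the two reactions drawn here, read from left to right, is a four-centre beta-elimination of a 2-substituted ethylsilane.

The working end of the molecule stays the same in the 2-pyridyl member and the 2-fluorophenyl member: a silyl group with Si5 sits on the methylene carbon C2, and C2 is joined to C4, which carries one hydrogen, the fluorine F1 and an aromatic ring. The bond changes are also the same in both reactions. Si5-F1 forms, Si5-C2 breaks, C4-F1 breaks, and C2-C4 rises to a double bond. The one thing changed is the ring on C4, and C4 is itself a reacting atom, as it gives up its bond to F1. In the 2-pyridyl member, C4 is attached to the ring carbon next to the ring nitrogen. In the 2-fluorophenyl member, the ring is a benzene ring, and the ring carbon next to the point of attachment bears a second fluorine. That ring fluorine has no bond that forms or breaks and stays in place through the reaction. Each reaction gives fluorosilane, which holds Si5 and F1. The alkene partner is a vinylpyridine from the 2-pyridyl member and a fluorostyrene from the 2-fluorophenyl member.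

Every barrier below is computed at B3LYP-D3(BJ)/def2-SVP in the gas phase; for either member a barrier is the height above the reactant at its lowest located minimum; one set of geometries, from B3LYP-D3(BJ)/def2-SVP, serves both kinds of energy, and the harmonic frequencies come from there too; no lower barrier is named where the two lie within 1.0 kcal/mol; to get the zero-point-corrected energy, the harmonic vibrations' zero-point energy is added to the electronic energy.

In electronic energy one finds a barrier of 34.8 kcal/mol for the 2-pyridyl member and of 32.4 kcal/mol for the 2-fluorophenyl member: the 2-fluorophenyl member has the lower barrier, by 2.4 kcal/mol.

The barriers in the zero-point-corrected energy are 33.0 kcal/mol for the 2-pyridyl member and 30.9 kcal/mol for the 2-fluorophenyl member: the 2-fluorophenyl member has the lower barrier, by 2.1 kcal/mol.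

With the change of the kind of energy the 2-pyridyl member's barrier moves by -1.8 kcal/mol and the 2-fluorophenyl member's by -1.5 kcal/mol; the gap, the 2-fluorophenyl member's barrier less the 2-pyridyl member's, goes from -2.4 kcal/mol to -2.1 kcal/mol: a move of 0.3 kcal/mol.

Across 187 counted pairs of 146 reactions in this class, a single barrier moves by a median of 1.4 kcal/mol, the gap of a pair by a median of 0.2 kcal/mol, signs left aside; eight of ten gaps stay within 0.3 kcal/mol; among the 154 pairs with a called gap in electronic energy the order is the same in the zero-point-corrected energy for 148, the other way round for none and too close to call for 6; this pair is one of those counted.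

Where a further pair of the class comes in, the gap in the zero-point-corrected energy is usually found within 0.3 kcal/mol of the gap in electronic energy; a single barrier is another matter: its median move, 1.4 kcal/mol, is at least twice the gap's, 0.2 kcal/mol; the 0.3 kcal/mol comes from the spread of the gaps' moves and says nothing of the error of the harmonic treatment.

The gap of this pair moves by 0.3 kcal/mol, which lies within the 0.3 kcal/mol that covers eight cases of ten; the pair's order holds: the 2-fluorophenyl member has the lower barrier in electronic energy and in the zero-point-corrected energy.

How often such an estimate holds was counted on some computed cases of the class; for further cases it may hold less often.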